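`O=[C:2]=[CH:1]Br.O=[C:9]=[CH:8]Br`

I read the structures as drawn. In the bromo member, `O=C=CBr` meets a second molecule of `O=C=CBr`. In the ethyl member, `CC[CH:1]=[C:2]=O` takes the place of the ketene that carries C1. The other ketene stays the same, with its bromine on C8. The product is a four-membered ring with two ketone groups. Two bonds form: C1-C9 and C2-C8. C1-C2 drops to a single bond, and C8-C9 drops to a single bond. The one change, bromine against ethyl, sits directly on C1. That atom gains a bond.

What should the change do? The forecaster reasoned that C1 would attack C9, the electrophilic carbon of the other ketene. The forecaster reasoned that a bromine on C1 would draw electron density from the attacking carbon and make it a weaker nucleophile. The forecaster argued that an ethyl group would do the opposite and make C1 a stronger nucleophile. The forecaster judged that the other ketene would play the same part in both members. The forecaster expected the ethyl member to have the lower barrier. The forecaster also guessed a size for that gap.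

Energies are given in electronic energy at ωB97M-V/def2-TZVP//B3LYP-D3(BJ)/def2-SVP in the gas phase, unless something else is named, and a barrier is counted from the separated molecules. The blind forecast that the ethyl member would have the lower barrier holds: the barrier in electronic energy above the separated molecules at ωB97M-V/def2-TZVP//B3LYP-D3(BJ)/def2-SVP in the gas phase for the bromo member, 17.0 kcal/mol, is higher than that for the ethyl member, 12.0 kcal/mol. As for the size of the gap, the blind forecast of 4.0 kcal/mol for the gap by which the ethyl member would lie below the other, both barriers taken in electronic energy above the separated molecules at ωB97M-V/def2-TZVP//B3LYP-D3(BJ)/def2-SVP in the gas phase, came out 1.0 kcal/mol too small, which counts as a hit. Across the change on C1, the barrier in electronic energy above the separated molecules at ωB97M-V/def2-TZVP//B3LYP-D3(BJ)/def2-SVP in the gas phase of the ethyl member lies 5.0 kcal/mol below that of the bromo member.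

Now I open up the two transition states, one bond at a time. The bond orders are of Wiberg's kind, in the IAO basis and the charges are IAO charges, at B3LYP-D3(BJ)/def2-SVP. I begin at C1, the atom that carries the change. C1-C9 is the bond I ask about, with C2-C8 beside it. At the transition state of the bromo member, C2-C8 is less advanced than C1-C9. At the transition state of the ethyl member, C1-C9 is further along than C2-C8. I note both and move on.

Next I want one figure for the two forming bonds. The mean share of their change in bond order that the two forming bonds have made at the transition state of the bromo member, 34%, is smaller than that at the transition state of the ethyl member, 42%. Where does each saddle point sit along the path? The transition state of the bromo member is early, and the transition state of the ethyl member is central. How evenly do the two bonds change? I read that from one quantity for each member. The synchronicity at the transition state of the bromo member, 0.27, is smaller than that at the transition state of the ethyl member, 0.33.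

Charge comes next, on the atom that carries the group. The charge on C1 at the transition state of the bromo member, -0.31 e, is more negative than that at the transition state of the ethyl member, -0.22 e. The remaining reacting carbons I take as one group. The two members are about the same in the charge on C2, the charge on C8 and the charge on C9, all at the transition state.

Where does the step end? The reaction energy in electronic energy between the separate, relaxed molecules of the two sides at ωB97M-V/def2-TZVP//B3LYP-D3(BJ)/def2-SVP in the gas phase for the bromo member, -31.3 kcal/mol, and that for the ethyl member, -31.1 kcal/mol, are about the same. I have one pair of barriers left to read. The barrier in electronic energy above the separated molecules at B3LYP-D3(BJ)/def2-SVP in the gas phase for the bromo member, 12.0 kcal/mol, is higher than that for the ethyl member, 8.3 kcal/mol.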